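What does the transition state of this reaction look like, and how high does it stand? You have the structures in front of you: `c1(oc(ccc1CC(C)(C)[OH:5])CC)=O.[n+:1]1([C:4](C)=O)cn(cc1)C.[O-:2]C(=O)C>>O=[C:4]([O:5]C(C)(Cc1c(=O)oc(cc1)CC)C)C.[OH:2]C(=O)C.n1(c[n:1]cc1)C`

As drawn, the step is an acyl transfer from an acyl imidazolium ion to an alcohol, with a carboxylate taking the proton.

What must change? O5-C4 forms and H5-O2 forms; C4-N1 breaks and O5-H5 breaks. And what sits around the reacting atoms? C4 carries a methyl group and a carbonyl oxygen, and N1 bears the positive charge as drawn. O2 bears the negative charge of the acetate. O5 sits on a carbon with two methyl groups and a methylene group. That methylene group links to a six-membered ring with a ring oxygen, a ring carbonyl and an ethyl group. In the products, the substrate carries the acetyl group, the acetate has become acetic acid, and the imidazole ring is neutral.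

Note that GFN2-xTB gave the Wiberg bond orders. Now you can ask the real questions. Does C4 hold its oxygen or its nitrogen the harder at the saddle point? And which oxygen has the firmer hold on H5?

Take the acetyl carbon. For the incoming oxygen you find an O5-C4 separation of 1.87 Å at the saddle point and O5-C4 with a bond order of 0.40. Compare O5-C4 measuring 1.33 Å at the path's product end. For the ring nitrogen, the reactant has C4-N1 of length 1.45 Å at the path's start. Beside it stand C4-N1 measuring 1.52 Å in the transition state and C4-N1 with a bond order of 0.81.

Now the hydrogen. Take O5-H5 measuring 0.99 Å in the path's first minimum. Beside it stand O5-H5 measuring 1.31 Å in the transition state and O5-H5 with a bond order of 0.28. On the acetate side you read H5-O2 measuring 1.13 Å at the saddle point and H5-O2 with a bond order of 0.54. Compare H5-O2 measuring 1.01 Å at the path's product end.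

Now the energy: counting starts at the starting minimum, in gas-phase electronic energy; at the start of the path the molecules form a single complex. The origin of both geometries and energies is the neural network potential OrbMol v2. The potential approximates ωB97M-V with def2-TZVPD. A small network trained on related steps at the potential's target DFT level corrected the electronic energies. How high is the step? For this step the computation yields a barrier of 14.4 kcal/mol. And where does the step finish? In the calculation it has a -19.5 kcal/mol reaction energy, between the path's two minima, where the products stay together as one complex. The start is one located arrangement of the partners, in one conformer, which need not be the lowest. Electronic energies hold no zero-point energy, while a hydrogen moves in this step. A hydrogen bond that is not drawn joins the former H5 to N1 at the end. At the end of this path the imidazole has left the carbon; a shallow tetrahedral adduct on the way is not ruled out at the reference level.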